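`C[CH2:8][OH:3].COC(=O)C[C@H](C)[CH:4]=[O:1]>>C[CH:8]=[O:3].COC(=O)C[C@H](C)[CH2:4][OH:1]`

`C[CH2:8][OH:3].CC(C)O[C@@H](C)[CH:4]=[O:1]>>C[CH:8]=[O:3].CC(C)O[C@@H](C)[CH2:4][OH:1]`

The pair shown is made of two reactions of a single class: from left to right as drawn, an uncatalysed transfer of two hydrogens from an alcohol to a carbonyl group each time.

One group separates the two aldehydes: the carbon bonded to the aldehyde carbon C4 carries a (methoxycarbonyl)methyl group in the (methoxycarbonyl)methyl member and an isopropoxy group in the isopropoxy member. In the isopropoxy member that group is joined through its oxygen; in the (methoxycarbonyl)methyl member it is joined through a methylene carbon that bears the ester group. On the left-hand side of each member stand ethanol and the aldehyde; on the right-hand side stand acetaldehyde and a primary alcohol. The changed group stands on neither C4 nor O1. On both sides it sits next to C4, which is the aldehyde carbon on the left-hand side and the alcohol carbon on the right-hand side. The bonds that change are the same in both members. H8-C4 and H3-O1 form, giving a new carbon-hydrogen bond at C4 and a new oxygen-hydrogen bond at O1. H8-C8 and O3-H3 break, both in the ethanol. C4-O1 drops to a single bond, and C8-O3 rises to a double bond.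

Either member's reaction energy is a difference between the separate, relaxed molecules of the two sides: right-hand side less left-hand side; which member has the lower, that is the more negative, reaction energy is said only for differences above 1.0 kcal/mol; what is compared throughout is the electronic reaction energy in the gas phase; the structures of reactants and products were optimised once, at B3LYP-D3(BJ)/def2-SVP, and both levels use them.

The (methoxycarbonyl)methyl member's reaction energy at B3LYP/def2-SVP amounts to -2.2 kcal/mol, the isopropoxy member's to -4.5 kcal/mol: the isopropoxy member is lower in reaction energy by 2.3 kcal/mol.

The reaction energies at B3LYP-D3(BJ)/def2-SVP are -3.4 kcal/mol (the (methoxycarbonyl)methyl member) and -5.2 kcal/mol (the isopropoxy member); the difference comes to 1.8 kcal/mol, and the lower value belongs to the isopropoxy member.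

Run the isopropoxy member's reaction forwards and the (methoxycarbonyl)methyl member's backwards, on paper: the energy of that exchange is the isopropoxy member's reaction energy less the (methoxycarbonyl)methyl member's.

On going from B3LYP/def2-SVP to B3LYP-D3(BJ)/def2-SVP the reaction energy of the (methoxycarbonyl)methyl member shifts by -1.2 kcal/mol, the one of the isopropoxy member by -0.7 kcal/mol; that takes the difference from -2.3 kcal/mol to -1.8 kcal/mol: a change of 0.5 kcal/mol.

In this class, where 249 pairs of 225 reactions are counted, the median sizes are 0.6 kcal/mol for the shift of a reaction energy and 0.2 kcal/mol for the change of a difference; in eight pairs out of ten the change stays at 0.4 kcal/mol or less; a lower member is named at B3LYP/def2-SVP in 162 pairs; at B3LYP-D3(BJ)/def2-SVP that member stays lower in 152, gives way in none, and the call is too close in 10; this pair was itself counted.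

If the pair is a new one of this class, the difference at B3LYP-D3(BJ)/def2-SVP can be put equal to the one at B3LYP/def2-SVP, a rule that is off by 0.4 kcal/mol or less eight times out of ten; the lower member stays the lower in 152 of 162 pairs that can be ranked; one reaction energy alone shifts by 0.6 kcal/mol in the median, at least double the 0.2 kcal/mol of a difference; whether either level is right in itself, these counts do not say.

This pair: a change of 0.5 kcal/mol in the difference, outside the 0.4 kcal/mol that covers eight pairs in ten; and the isopropoxy member keeps the lower reaction energy from B3LYP/def2-SVP to B3LYP-D3(BJ)/def2-SVP.

How often such an estimate holds was counted on some computed cases of the class; for further cases it may hold less often.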